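`COC[N:7]=[N+:3]=[N-:4].NC(=O)[CH:2]=[CH2:1]`

As drawn, a methoxymethyl group sits on N7 of the azide, an amide group sits on C2 of the alkene, and C1, the neighbour of C2, is a plain methylene end: `COC[N:7]=[N+:3]=[N-:4].NC(=O)[CH:2]=[CH2:1]>>COC[N:7]1[N:3]=[N:4][C@H:2](C(N)=O)[CH2:1]1`. As drawn, from left to right, this step is a 1,3-dipolar cycloaddition of an azide to an alkene. The left side is two separate molecules. In `COC[N:7]=[N+:3]=[N-:4]` the three nitrogens run in a chain, N7 then N3 then N4, with a formal positive charge on N3 and a formal negative charge on N4. In `[CH2:1]=[CH:2]C(N)=O` C1 and C2 are joined by a double bond; C1 carries two hydrogens, and C2 carries one hydrogen and the amide carbon. The right side is one molecule, `COC[N:7]1[CH2:1][C@@H:2](C(N)=O)[N:4]=[N:3]1`, with a five-membered ring of N7, N3, N4, C2 and C1, and its formal charges are gone. The new bonds are N7-C1 and N4-C2. C1-C2 drops to a single bond, and N7-N3 drops to a single bond. No link between two atoms is gone on the right. C2 is now a stereocentre, drawn as one of its two mirror forms.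

The comparison is of electronic energies in the gas phase; by reaction energy is meant the difference between the separate, relaxed molecules of the two sides; only the level of the energy changes: the geometries are those of B3LYP-D3(BJ)/def2-SVP. This step's reaction energy is -26.6 kcal/mol at B3LYP/def2-SVP and -33.0 kcal/mol at B3LYP-D3(BJ)/def2-SVP, a shift of -6.4 kcal/mol. In this class, with 636 steps counted, the shift has a median of -7.5 kcal/mol, eight of ten from -9.2 kcal/mol to -6.0 kcal/mol; among those counted, this step lies inside that span. For a further step in this class, the estimate of the reaction energy at B3LYP-D3(BJ)/def2-SVP is the value at B3LYP/def2-SVP less 7.5 kcal/mol, allowing 1.7 kcal/mol, as far as that span reaches from the median; it is the shift's spread that the margin measures: how near either level comes to the true value is another matter. For this step the rule yields -26.6 kcal/mol less 7.5 kcal/mol, that is -34.1 kcal/mol; at B3LYP-D3(BJ)/def2-SVP the calculation gives -33.0 kcal/mol; 1.1 kcal/mol apart, inside the margin.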